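The forecaster could see the drawn structures, the list of bonds that change, and the method to be used. It could see no energy, no distance and no bond order. The reactant is `CCCC(=O)ON`, with labels `C[CH2:7][CH2:8][C:5](=O)ON`. The products are `[CH2:8]=[CH:7]C` and `NO[CH:5]=O`. Reading the drawings side by side, C7-H7 breaks and C8-C5 breaks, while C5-H7 forms. C8-C7 rises to a double bond. The four reacting atoms C5, C8, C7 and H7 make up a ring of four at the saddle point.

The forecaster reasoned that a hydrogen bridging two carbons in a four-membered ring would have poor orbital overlap. It reasoned that C7 carries only a methyl group and a hydrogen, so that the bond to H7 would get no help from a neighbouring group. The forecaster thought that nothing nearby would stabilise any radical or ionic character building up on C7 and C8. In the forecaster's view the amino-oxy group would be too remote to do anything beyond making C5 somewhat keener to accept the hydrogen. From all this the forecaster expected a demanding climb for the step. The forecaster argued that both old bonds would have to be largely broken before the new ones were worth much. It therefore expected C7-H7 to be stretched and C8-C5 to be pulled out a good deal beyond a normal single bond. The forecaster judged that neither side would pull the transition state toward itself, and it expected a central position.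

Now the geometry. The calculation gives lengths of 1.21 Å for C5-H7 and 1.79 Å for C7-H7 and 1.67 Å for C8-C5 at the transition state. On the two bonds to the hydrogen: C5-H7 at the transition state, 1.21 Å, is shorter than C7-H7, 1.79 Å.

A word on terms is needed here: by bond order is meant the Wiberg bond order in the IAO basis, by charge the IAO charge, at B3LYP-D3(BJ)/def2-SVP on the data set's geometries. For the hydrogen, the calculation gives C5-H7 with a bond order of 0.68 at the transition state and C7-H7 with a bond order of 0.17. For the carbon skeleton it gives C8-C5 with a bond order of 0.71 and C8-C7 with a bond order of 1.17. On how far each has come: C7-H7 has made 82% of its change in bond order, and C5-H7 has made 77% of its change in bond order. For the carbon-carbon bond, C8-C5 has made 28% of its change in bond order. Setting the two breaking bonds against each other: at the transition state, C7-H7 is further along than C8-C5. Over the whole set, on average the three forming and breaking bonds stand at 62% of their change in bond order at the transition state. The charges on the two ends of the breaking carbon-carbon bond come out as -0.31 e on C8 and 0.37 e on C5.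

That leaves the energies, and first their convention: barriers are counted from the reactant as the data set optimised it on its own; unless something else is named they are given in electronic energy, in the gas phase, at B3LYP-D3/TZVP. The RGD1 data set reports no path followed from this saddle point at a DFT level; it assigned the saddle point to this reaction with a trained classifier; the energies, at B3LYP-D3/TZVP, are the set's own, and the bond orders and charges are ours, at B3LYP-D3(BJ)/def2-SVP on the set's geometries. The calculation gives a 93.6 kcal/mol barrier in electronic energy at B3LYP-D3/TZVP in the gas phase (above the reactant as the data set optimised it on its own). Between the two sides it gives a reaction energy of 30.1 kcal/mol in electronic energy at B3LYP-D3/TZVP in the gas phase (between the molecules of the two sides, each as the data set optimised it on its own). For the way back, propene and the formate ester face a 63.5 kcal/mol reverse barrier in electronic energy at B3LYP-D3/TZVP in the gas phase (above the separate products, each as the data set optimised it on its own).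

Item by item, then. On the barrier: the blind forecast of 68.0 kcal/mol for the barrier in electronic energy at B3LYP-D3/TZVP in the gas phase (above the reactant as the data set optimised it on its own) came out 25.6 kcal/mol too low. On the bond from C7 to the hydrogen: the blind forecast of 1.40 Å for C7-H7 at the transition state came out 0.39 Å too short. On the carbon-carbon bond: the forecast of 2.10 Å for C8-C5 came out 0.43 Å too long. On the position of the saddle point: the blind forecast that the transition state would be central does not hold: this is a late transition state.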